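The ring in which the bonds change holds six atoms at the saddle point, in a boat shape, and it belongs to this reaction: `C1CO[B:5]([CH2:4][CH:3]=[CH2:8])O1.C[CH:9]=[O:2]>>C[C@@H:9]([CH2:8][CH:3]=[CH2:4])[O:2][B:5]1OCCO1`. Going round it, one meets B5, C4, C3, C8, C9 and O2. As drawn, from left to right, this step is an allylboration of an aldehyde. The boron partner, `[CH2:8]=[CH:3][CH2:4][B:5]1OCCO1`, has B5 in a ring of five atoms, closed by two oxygens and a two-carbon bridge between them. Outside that ring, B5 carries the allyl chain: the methylene C4, then C3, which bears one hydrogen and is double-bonded to the methylene end C8. The aldehyde, `C[CH:9]=[O:2]`, is acetaldehyde: C9 bears a methyl group and a hydrogen and is double-bonded to O2. Two new bonds form: C8-C9 joins the allyl chain to the aldehyde carbon, and B5-O2 joins boron to the aldehyde oxygen. One bond breaks: C4-B5. C8-C3 drops to a single bond, O2-C9 drops to a single bond, and C3-C4 rises to a double bond. In the product, `[CH2:4]=[CH:3][CH2:8][C@H:9](C)[O:2][B:5]1OCCO1`, C9 is a stereocentre bearing methyl, hydrogen, O2 and C8, B5 bears O2 where it bore C4, and C4 is the new methylene end of a terminal alkene. The two barriers told here count from the separated molecules; in this class two molecules meet at the saddle point; all at B3LYP-D3(BJ)/def2-SVP, geometries and harmonic frequencies too, as ideal gases at 298.15 K and 1 atm each. A Gibbs free energy of activation adds to the electronic barrier the changes in zero-point energy, thermal enthalpy and, times minus the temperature, entropy. This step's barrier goes from 5.7 kcal/mol in electronic energy to 22.9 kcal/mol in free energy: by +17.2 kcal/mol. +16.4 kcal/mol is the entropy term by itself: where two molecules moved and turned freely, one unit does so at the saddle point, and the rest has become vibration. In the 56 steps counted for this class the median correction is +17.2 kcal/mol, four in five from +16.3 kcal/mol to +18.2 kcal/mol; this step's correction lies inside that range. For a further step of the class: its electronic barrier plus 17.2 kcal/mol, margin 1.0 kcal/mol: enough in at least four of five counted steps. Applied here the rule yields 22.9 kcal/mol, the calculation 22.9 kcal/mol; that leaves 0.0 kcal/mol, which is inside the margin.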